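Question: given `O=c1o[cH:8][cH:7][cH:5][cH:4]1.COC(=O)[C:3](OC(C)=O)=[CH2:2]>>COC(=O)[C@@:3]1(OC(C)=O)[C@@H:8]2OC(=O)[C@@H:4]([CH:5]=[CH:7]2)[CH2:2]1`, what has to happen at C4-C2 and C8-C3, and how does this step stand among the steps of its class?

The step drawn here, read from left to right, is a Diels-Alder reaction of a 2-pyrone with an alkene.

Two new bonds have to be made, C4-C2 and C8-C3. No bond between two atoms is gone on the product side. On the left stand two molecules. The pyrone is a ring of six atoms: the ring oxygen, the ring carbonyl carbon, and the four carbons C4, C5, C7 and C8, each carrying one hydrogen. C4 is bonded to the ring carbonyl carbon, and C8 to the ring oxygen. The alkene has C2 as its methylene end, double-bonded to C3. C3 carries two groups, a methyl ester group and an acetate group bonded through its oxygen. On the right stands one molecule, a bicycle with C4 and C8 as its bridgeheads. Three bridges of two atoms each link them: C5 and C7; C2 and C3; the ring oxygen and the ring carbonyl carbon. C2-C3 drops to a single bond, and C2 is now a methylene group between C3 and C4. C4-C5 and C7-C8 each drop to a single bond, and C5-C7 rises to a double bond. C8 now carries the ring oxygen, C7, C3 and its hydrogen. C4 carries the ring carbonyl carbon, C5, C2 and its hydrogen. C3, C4 and C8 are stereocentres as drawn.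

The geometries come from B3LYP-D3(BJ)/def2-SVP and stay the same at both levels; electronic energies in the gas phase are used throughout; each reaction energy is taken between the separate, relaxed molecules of the two sides. At B3LYP-D3(BJ)/def2-SVP this step's reaction energy is -26.5 kcal/mol; at ωB97M-V/def2-TZVP it is -31.4 kcal/mol: a shift of -4.9 kcal/mol. In this class, with 317 steps counted, the shift has a median of -5.2 kcal/mol, eight of ten from -6.4 kcal/mol to -4.2 kcal/mol; this step is among those counted and lies inside that span. For a further step of this class, the reaction energy at ωB97M-V/def2-TZVP is estimated as the one at B3LYP-D3(BJ)/def2-SVP less 5.2 kcal/mol, with a margin of 1.2 kcal/mol, that span's farthest reach from its median; the margin is on the shift between the two levels alone, not on how accurate either level is. Worked on this step, -26.5 kcal/mol less 5.2 kcal/mol makes -31.7 kcal/mol; the value computed at ωB97M-V/def2-TZVP is -31.4 kcal/mol; 0.3 kcal/mol apart, inside the margin.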